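The bonds to be made and broken in this step are read from the labels in `[CH:9]#[N+:6][NH-:1].CN(Cc1ccccc1)[C:2]#[N:8]>>CN(Cc1ccccc1)[c:2]1[nH:1][n:6][cH:9][n:8]1`. The step drawn here, read from left to right, is a 1,3-dipolar cycloaddition of a nitrile imine to a cyano group. Two bonds form, C9-N8 and N1-C2, and none is drawn as breaking. The nitrile imine `[CH:9]#[N+:6][NH-:1]` is a chain of three heavy atoms: C9 carries one hydrogen and a triple bond to N6, N6 carries the formal positive charge, and N1 carries one hydrogen and the formal negative charge. The cyano group of `CN([C:2]#[N:8])Cc1ccccc1` has C2 triple-bonded to N8, and C2 is also bonded to an amino nitrogen bearing a methyl group and a benzyl group. The two new bonds close the five-membered triazole ring of `CN(Cc1ccccc1)[c:2]1[n:8][cH:9][n:6][nH:1]1`. Its atoms run C2, N1, N6, C9, N8, with the amino nitrogen on C2, between N1 and N8, and with the hydrogen-bearing carbon C9 between N6 and N8. C9-N6 and N8-C2 are each drawn as triple bonds in the reactants and as ring bonds in the product. As its zero a barrier has the separated molecules; the geometries are those optimised in the gas phase, and a solvent model enters by single-point energies on them; the level is B3LYP-D3(BJ)/def2-SVP throughout, and the kind of energy is electronic. For this step a barrier of 3.8 kcal/mol in the gas phase stands beside one of 10.0 kcal/mol in a conductor-like polarizable continuum model of acetonitrile: the change of medium shifts the barrier by +6.2 kcal/mol. Taking the 48 counted steps of the class together, the median shift of the barrier is +3.7 kcal/mol; eight of ten lie between +2.2 kcal/mol and +4.7 kcal/mol; this step belongs to those counted and lies above that span. Turning to a further step of this class, to get the barrier in the conductor-like model of acetonitrile, add 3.7 kcal/mol to the one in the gas phase, the margin being 1.5 kcal/mol, the farthest that the span runs from its median; the margin speaks of the shift alone and leaves open whether the continuum model is right. Carried out on this step, the rule gives 3.8 kcal/mol plus 3.7 kcal/mol, that is 7.5 kcal/mol, and the calculation in the conductor-like model of acetonitrile has 10.0 kcal/mol, and that leaves 2.5 kcal/mol, outside the margin; with nothing added the gap would be 6.2 kcal/mol.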